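Around the reacting atoms of `C[c:5]1o[c:4](O)[cH:3][c:8]1C>>C[C@@:5]12O[C@:4]1(O)[CH:3]=[C:8]2C`: a hydroxyl group on C4, a methyl group on C5, a methyl group on C8 and a hydrogen on C3. A carbon-carbon bond forms, an aromatic carbon-carbon bond becomes a double bond, two aromatic carbon-carbon bonds become single bonds and two aromatic carbon-oxygen bonds become single bonds: this pattern the step shares with the other members of its class, steps that start from one molecule, all from a public data set, all recomputed alike. In the steps of one class the same bonds change and the same ones share an atom; the members have at most 10 non-hydrogen atoms.

The reactant is a furan, a five-membered aromatic ring made up of the oxygen, C4, C3, C8 and C5. C4 and C5 are the two ring carbons bonded to the oxygen, and they are the pair that gets joined: C4-C5 forms. C4-C3 drops to a single bond, C5-C8 drops to a single bond, and C8-C3 rises to a double bond. The product is an isomer of the reactant, and it is bicyclic. New in it are an epoxide, a three-membered ring of the oxygen, C4 and C5, and a cyclobutene, a four-membered ring of C3, C4, C5 and C8, with the two rings sharing the C4-C5 bond. C4 now bears the hydroxyl group, the oxygen, C3 and C5. C5 bears the methyl group, the oxygen, C4 and C8. Both are drawn as stereocentres. C3 and C8 are the alkene carbons, with the hydrogen on C3 and the methyl group on C8.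

Electronic energies in the gas phase, barriers from the minimum at the reactant end of the path; both levels on geometries from B3LYP-D3(BJ)/def2-SVP. 91.3 kcal/mol at B3LYP-D3(BJ)/def2-SVP, 88.9 kcal/mol at ωB97M-V/def2-TZVP: this step's barrier moves by -2.4 kcal/mol between the two. Of its class 61 steps are computed alike: for them that move has a median of -2.3 kcal/mol, and eight of ten lie between -3.2 kcal/mol and -1.2 kcal/mol: this step lies inside that span. The barrier at ωB97M-V/def2-TZVP of a next step computed alike is estimated by its barrier at B3LYP-D3(BJ)/def2-SVP with the class's median added, give or take 1.1 kcal/mol: in the class itself that held for eight of ten or more of the steps. With nothing added this step's barriers at B3LYP-D3(BJ)/def2-SVP and at ωB97M-V/def2-TZVP lie 2.4 kcal/mol apart; the sum with the median, 89.0 kcal/mol, is 0.1 kcal/mol off, within the allowance. This step is one of the 61 steps counted.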